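As drawn, `CO/[CH:6]=[CH:3]\[CH:2]=[CH2:4].C[C:8]#[C:1]C#N>>CO[C@H:6]1[CH:3]=[CH:2][CH2:4][C:8](C)=[C:1]1C#N` joins a diene to an alkyne. In the diene `CO/[CH:6]=[CH:3]\[CH:2]=[CH2:4]`, the end carbon C6 carries the methoxy group, and the other end, C4, is a bare methylene. In the alkyne `C[C:8]#[C:1]C#N`, C1 carries the cyano group and C8 carries a methyl group. Two bonds form, C4-C8 and C6-C1, and the product holds a ring of six atoms. The chloro member starts from `Cl/[CH:6]=[CH:3]\[CH:2]=[CH2:4]`, with chlorine in place of the methoxy group on C6, and it meets the same alkyne. The one change stands on an atom that gains a bond.

From these structures the forecaster reasoned that a methoxy group would be a strong donor, and that it would bring the filled frontier orbital of the diene closer to the empty orbital of the alkyne. Chlorine should be a weaker donor, and the forecaster thought it would leave the diene less activated. The forecaster concluded that the methoxy member would have the lower barrier by a moderate margin.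

Unless the sentence names something else, read every energy as electronic energy at ωB97M-V/def2-TZVP on geometries from B3LYP-D3(BJ)/def2-SVP in the gas phase and every barrier as measured from the separated molecules. On the direction of the effect, the blind forecast that the methoxy member would have the lower barrier holds: the barrier in electronic energy above the separated molecules at ωB97M-V/def2-TZVP//B3LYP-D3(BJ)/def2-SVP in the gas phase for the methoxy member, 22.9 kcal/mol, is lower than that for the chloro member, 29.2 kcal/mol. The blind forecast of 3.0 kcal/mol for the gap by which the methoxy member would lie below the other, both barriers taken in electronic energy above the separated molecules at ωB97M-V/def2-TZVP//B3LYP-D3(BJ)/def2-SVP in the gas phase, came out 3.3 kcal/mol too small. In the calculation, the barrier in electronic energy above the separated molecules at ωB97M-V/def2-TZVP//B3LYP-D3(BJ)/def2-SVP in the gas phase of the chloro member lies 6.3 kcal/mol above that of the methoxy member.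

What do the two transition states look like? The bond orders are of Wiberg's kind, in the IAO basis and the charges are IAO charges, at B3LYP-D3(BJ)/def2-SVP. The varied group stands on C6. The bond to take up then is C6-C1, and here C6-C1 at the transition state of the methoxy member, 2.52 Å, is longer than that bond at the transition state of the chloro member, 2.45 Å. At the other end of the diene, C4-C8 at the transition state of the methoxy member, 2.10 Å, is shorter than that bond at the transition state of the chloro member, 2.15 Å. Within each member the two bonds can also be set beside each other. At the transition state of the methoxy member, C6-C1 is less advanced than C4-C8, and C4-C8 at the transition state of the chloro member, 2.15 Å, is shorter than C6-C1, 2.45 Å. The transition state is early in both members.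

The chloro member ends at `CC1=C(C#N)[C@H](Cl)C=CC1`, the counterpart of the methoxy product `CO[C@H]1C=CCC(C)=C1C#N`. The reaction energy in electronic energy between the separate, relaxed molecules of the two sides at ωB97M-V/def2-TZVP//B3LYP-D3(BJ)/def2-SVP in the gas phase for the methoxy member, -59.8 kcal/mol, is higher than that for the chloro member, -63.0 kcal/mol.

The charges on the reacting atoms remain, beginning with the carbon that bears the varied group. The charge on C6 at the transition state of the methoxy member, 0.12 e, is more positive than that at the transition state of the chloro member, -0.12 e. At the methylene end of the diene, the charge on C4 at the transition state of the chloro member, -0.25 e, is more positive than that at the transition state of the methoxy member, -0.28 e. On the methyl-bearing carbon of the alkyne, the charge on C8 at the transition state of the methoxy member, 0.03 e, and that at the transition state of the chloro member, 0.03 e, are about the same. One atom is left, the carbon that bears the cyano group. The charge on C1 at the transition state of the chloro member, -0.11 e, is more positive than that at the transition state of the methoxy member, -0.15 e.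

Does the charge on C1 go along with the barrier in this pair?

In this pair the lower barrier in electronic energy above the separated molecules at ωB97M-V/def2-TZVP//B3LYP-D3(BJ)/def2-SVP in the gas phase goes with the more negative charge on C1 at the transition state.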